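`C=C[C:6]([CH:7]=[CH2:3])=[O:5].C1C[CH:4]=[CH:2]1`

Student: How do I follow this cycloaddition along its path, and what is there to watch on the way?

Begin with the bonds that have to be made. Nothing breaks outright as drawn; C3-C2 forms and O5-C4 forms. The remaining changes are changes of order. C3-C7 drops to a single bond. C6-O5 drops to a single bond. C2-C4 drops to a single bond. C7-C6 rises to a double bond.

Now the structures. One partner is `C=C[C:6]([CH:7]=[CH2:3])=[O:5]`, a ketone whose carbonyl carbon C6 carries two vinyl groups. Only one vinyl group takes part, the one made of C7 and C3; it reacts along with the carbonyl oxygen O5. The other vinyl group is still there in the product, attached to C6. The second partner is `C1C[CH:4]=[CH:2]1`, a four-membered ring with one double bond, between C2 and C4. The product is `C=C[C:6]1=[CH:7][CH2:3][C@H:2]2CC[C@H:4]2[O:5]1`. In it a six-membered ring holding O5 shares the atoms C2 and C4 with the four-membered ring. The reacting atoms O5, C6, C7, C3, C2 and C4 form a ring of six at the transition state, and the arrangement treated is the exo one.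

That leaves the open questions. How high is the climb? Where along the path does the transition state lie? Does the path pass through any intermediate stop? How far has each of the two new bonds come at a given point?

Two conventions are needed for the answers. For the energies, the level is B3LYP-D3(BJ)/def2-SVP in the gas phase and the energies are given in electronic energy, unless something else is named; a barrier is counted from the complex of the two partners. For the bonds, charges are IAO charges and bond orders are Wiberg bond orders in the IAO basis.

Start at the reactant end and look at the two gaps that have to close, one between carbon atoms and one between oxygen and carbon. In the calculation, 3% into the stretch of the path in which the bonds change, the electronic energy at B3LYP-D3(BJ)/def2-SVP in the gas phase stands at 8.9 kcal/mol above the complex of the two partners; C3-C2 is 2.62 Å long (bond order 0.06), O5-C4 is 2.51 Å long (0.05).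

Next, the shape of the whole path: the path runs in one stage. As for the top of it, the transition state lies at 43% of the stretch of the path in which the bonds change, and judged by how far the bond changes have come, the transition state is early.

Each new bond also has its own marker of progress. For the carbon-carbon bond, C3-C2 is half changed at 47% of the stretch of the path in which the bonds change. For the oxygen-carbon bond, O5-C4 is half changed at 59% of that stretch.

How high is the top? The optimised saddle point stands for a barrier in electronic energy above the complex of the two partners at B3LYP-D3(BJ)/def2-SVP in the gas phase that comes to 18.9 kcal/mol. Energies taken on the same geometries with the second method yield a barrier in electronic energy above the complex of the two partners at ωB97M-V/def2-TZVP//B3LYP-D3(BJ)/def2-SVP in the gas phase that comes to 24.1 kcal/mol.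

Finally, go to the product end and look at the same two distances again, now as ring bonds, and at where the energy stands relative to the starting complex. There, 97% into the stretch of the path in which the bonds change, the electronic energy at B3LYP-D3(BJ)/def2-SVP in the gas phase stands at 21.1 kcal/mol below the complex of the two partners; C3-C2 is 1.56 Å long (bond order 0.97), O5-C4 is 1.60 Å long (0.85).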